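How high is the barrier of this step, and what does its transition state look like?

Let us begin with what the forecaster could see, and what not. The forecaster saw the structures, the bonds that change, the level and the medium. It saw no number of the calculation. Here is the reaction as drawn: `CO[B:1](OC)[CH2:6]/[CH:8]=[CH:4]/c1cccc(Cl)c1>>CO[B:1](OC)[C@@H:4](c1cccc(Cl)c1)[CH:8]=[CH2:6]`. As drawn, from left to right, this step is a 1,3-borotropic shift of an allylboron compound.

Read the two sides slowly. In the reactant, B1 carries two methoxy groups and is bonded to C6, and C6 is joined to C8. C8 and C4 share the double bond, and C4 bears the chlorophenyl ring. In the product, B1 stands on C4, which still bears the ring, and C6 and C8 share the double bond at the end of the chain. Boron has moved from one end of the three-carbon chain to the other, and C8 stays in the middle. So B1-C4 forms and B1-C6 breaks, while C8-C4 drops to a single bond and C6-C8 rises to a double bond.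

Now take the forecast as it came, from the structures alone. The forecaster pictured B1 in a bridged arrangement, partly bonded to C6 and C4 at once. It reasoned that the empty p orbital on boron would accept electron density from the pi system. The forecaster argued that the oxygen lone pairs would donate into that same orbital and leave boron less electrophilic. It expected the bridged transition state to be destabilized for that reason. The forecaster reasoned that the aryl ring would lose its conjugation with the double bond in the product. That loss should push the transition state slightly toward the product side. The forecaster expected the forming B1-C4 bond to be somewhat longer than the breaking B1-C6 bond. The chlorine on the ring should not shift the geometry much from a near-symmetric bridge. The forecaster concluded that the transition state would be central. It guessed a figure for the barrier and one for each of the two distances at the transition state.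

Now to the calculation, one question at a time, starting with the bond that boron is making. The path ends with a B1-C4 distance of 1.60 Å at the product end of the path, and the optimised saddle point has a B1-C4 distance of 1.89 Å at the transition state. The forecast of 2.15 Å for B1-C4 was 0.26 Å too long. The bond that boron is giving up comes next. It starts from a B1-C6 distance of 1.59 Å at the reactant end of the path, and the saddle point has a B1-C6 distance of 1.99 Å at the transition state. The forecast of 2.05 Å for B1-C6 was 0.06 Å too long, which counts as a hit. Set beside each other, B1-C4 at the transition state, 1.89 Å, is shorter than B1-C6, 1.99 Å. The forecast that the forming bond would be the longer of the two does not hold.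

How far have the bonds come at that point? To answer that, note that charges are IAO charges and bond orders are Wiberg bond orders in the IAO basis, at B3LYP-D3(BJ)/def2-SVP. Look at the atoms on the way. The calculation has a charge of 0.50 e on B1 at the reactant end of the path and then a charge of 0.51 e on B1 at the transition state. Beside it stand a charge of -0.41 e on C6 at the reactant end of the path and a charge of -0.33 e on C6 at the transition state. The other end of the chain shows a charge of -0.16 e on C4 at the reactant end of the path and a charge of -0.24 e on C4 at the transition state. Around boron the saddle point shows a B1-C4 bond order of 0.47 and a B1-C6 bond order of 0.40. Along the carbon chain it shows a C6-C8 bond order of 1.35 and a C8-C4 bond order of 1.20. B1-C4 stands at 50% of its change in bond order, and B1-C6 stands at 57% of its change in bond order. The two forming and breaking bonds have made 54% of their change in bond order on average. The blind forecast that the transition state would be central holds: the transition state is central. Along the path the bonds change in one stage.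

That leaves the energy. Energies are given in electronic energy at ωB97M-V/def2-TZVP//B3LYP-D3(BJ)/def2-SVP in the gas phase, unless something else is named, and a barrier is counted from the minimum at the reactant end of the path. The step comes with a reaction energy of 3.5 kcal/mol in electronic energy between the minima at the two ends of the path at ωB97M-V/def2-TZVP//B3LYP-D3(BJ)/def2-SVP in the gas phase. For the saddle point, the barrier in electronic energy above the minimum at the reactant end of the path in the gas phase, always with the saddle point and the minima on both sides as optimised at B3LYP-D3(BJ)/def2-SVP, comes to 42.5 kcal/mol at B3LYP-D3(BJ)/def2-SVP, 43.3 kcal/mol at B3LYP-D3(BJ)/6-31G(d), 39.6 kcal/mol at M06-2X/6-311+G(d,p), 42.1 kcal/mol at ωB97X-D/6-311+G(d,p) and 41.4 kcal/mol at ωB97M-V/def2-TZVP. The blind forecast of 32.0 kcal/mol for the barrier in electronic energy above the minimum at the reactant end of the path at ωB97M-V/def2-TZVP//B3LYP-D3(BJ)/def2-SVP in the gas phase was 9.4 kcal/mol too low.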